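Reactant end of the path, the two partners as drawn, with labels on the atoms that matter: `C[N+:7](=[CH2:8])[N-:4]C(=O)C(F)(F)F.C[C:9]#[C:1]C(F)(F)F>>C[N:7]1[CH2:8][C:9](C)=[C:1](C(F)(F)F)[N:4]1C(=O)C(F)(F)F`.

As drawn, from left to right, this step is a 1,3-dipolar cycloaddition of an azomethine imine to an alkyne.

Left partner. N7 carries the positive formal charge and a methyl group, and it is double-bonded to the methylene carbon C8. Its other neighbour is N4, which carries the negative formal charge and the trifluoroacetyl group. So the chain to keep in mind runs C8, N7, N4: three atoms in a row, with the charges on the two nitrogens.

Right partner. C9 and C1 are the two alkyne carbons. C9 holds a methyl group, and C1 holds a trifluoromethyl group.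

Now the labels in the product. Two bonds form, C8-C9 and N4-C1, so the methylene carbon ends up on the methyl-bearing alkyne carbon, and N4 ends up on the carbon with the trifluoromethyl group. No bond breaks as drawn. C8-N7 drops to a single bond. C9-C1 is drawn triple on the left and double on the right. N7 and N4 are neutral in the product as drawn: the formal charges are gone. The methyl group on N7 and the trifluoroacetyl group on N4 stay where they are, as do the substituents on the two alkyne carbons. The product holds a five-membered ring, with the two nitrogens side by side and one carbon-carbon double bond in it.

Note to self on conventions: what follows is electronic energy at B3LYP-D3(BJ)/def2-SVP in the gas phase, with each barrier counted from the complex of the two partners, wherever nothing else is named. Bond orders are Wiberg bond orders in the IAO basis.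

The atoms to track from here are C8, C9, N4 and C1. Watch C8-C9 and N4-C1 on the climb: once 24% of the stretch of the path in which the bonds change lies behind, the electronic energy at B3LYP-D3(BJ)/def2-SVP in the gas phase has come to 11.6 kcal/mol above the complex of the two partners; C8-C9 measures 2.35 Å (bond order 0.18), N4-C1 measures 2.45 Å (0.14).

Where does the transition state lie? 35% of the stretch of the path in which the bonds change lies before the transition state.

How high is it? The transition state carries a barrier of 12.9 kcal/mol above the complex of the two partners, in electronic energy at B3LYP-D3(BJ)/def2-SVP in the gas phase, beside a barrier of 16.4 kcal/mol above the complex of the two partners, in electronic energy at ωB97M-V/def2-TZVP//B3LYP-D3(BJ)/def2-SVP in the gas phase.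

And how far have the two forming bonds changed at that point? The two forming bonds have made 28% of their change in bond order at the transition state, on average: by that measure (under 40% early, over 60% late) it is early; where it lies on the way, in per cent of the stretch, is another measure.

Along the path the bonds change in one stage.

Back to C8-C9 and N4-C1, the two links between the old partners: once 98% of the stretch of the path in which the bonds change lies behind, the electronic energy at B3LYP-D3(BJ)/def2-SVP in the gas phase has come to 30.0 kcal/mol below the complex of the two partners; C8-C9 measures 1.53 Å (bond order 0.97), N4-C1 measures 1.59 Å (0.93).

The point at 98% of that stretch is not the path's end: its energy stands 19.9 kcal/mol above the minimum at the product end of the path. The calculation gives a -49.9 kcal/mol reaction energy between the minima at the two ends of the path, in electronic energy at B3LYP-D3(BJ)/def2-SVP in the gas phase.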